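We begin with what the two paths share, and that is nearly everything. On the board we draw one of them in full: `CC(C)(C)[C@@:7]1(C)[C:2](C)=[CH:6][C:9]1=O>>CC(C)(C)/[C:7](C)=[C:2](\C)[CH:6]=[C:9]=O`. The starting structure is the same for both, `CC(C)(C)[C@@:7]1(C)[C:2](C)=[CH:6][C:9]1=O`, a four-membered ring made of C7, C2, C6 and C9. C9 carries the carbonyl oxygen, C6 carries one hydrogen, C2 carries a methyl group, and C7 carries a methyl group and a tert-butyl group. The ring's double bond joins C2 and C6.

On both paths the ring opens at C9-C7, and that is the one bond that breaks. Now we push the remaining bonds around the chain. C2-C7 rises to a double bond. C6-C2 drops to a single bond. C9-C6 rises to a double bond. The open chain ends in a ketene unit made of C6, C9 and the oxygen.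

So the list of bonds gives us no fork at all. The two paths go by the name of the alkene they leave behind. One is the E-alkene path, with product `C/[C:2]([CH:6]=[C:9]=O)=[C:7](/C)C(C)(C)C`; the other is the Z-alkene path, with product `C/[C:2]([CH:6]=[C:9]=O)=[C:7](\C)C(C)(C)C`. In the E-alkene, the tert-butyl group and C6 stand on opposite sides of the new C2-C7 double bond. In the Z-alkene, they stand on the same side. The two methyl groups take the remaining places.

That leaves us several open questions, and we write them down before touching any energy. How high is the barrier on each path? How far apart are the two barriers? What does each open chain come to, measured against the ring? And where along the way from ring to chain does each transition state stand?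

We need two conventions on the board before we answer. For the energies, the level is ωB97M-V/def2-TZVP//B3LYP-D3(BJ)/def2-SVP in the gas phase and the energies are given in electronic energy, unless something else is named; a barrier is counted from the reactant at its lowest located minimum. For the charges, bond orders are Wiberg bond orders in the IAO basis and charges are IAO charges, at B3LYP-D3(BJ)/def2-SVP.

Now we walk each path from the same ring up to its saddle point, with C9-C7 breaking on the way. Setting the two saddle points beside each other, the barrier in electronic energy above the reactant at its lowest located minimum at ωB97M-V/def2-TZVP//B3LYP-D3(BJ)/def2-SVP in the gas phase on the E-alkene path, 34.8 kcal/mol, and that on the Z-alkene path, 35.4 kcal/mol, are about the same. As for the gap between them, the barrier in electronic energy above the reactant at its lowest located minimum at ωB97M-V/def2-TZVP//B3LYP-D3(BJ)/def2-SVP in the gas phase of the Z-alkene path and that of the E-alkene path lie 0.6 kcal/mol apart, which counts as about the same. On the fork we drew at the start, the E-alkene path and the Z-alkene path lie too close to name a winner.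

Next we turn to the two open chains at the end of each path, and here the reaction energy in electronic energy between the reactant and the product, each at its lowest located minimum at ωB97M-V/def2-TZVP//B3LYP-D3(BJ)/def2-SVP in the gas phase on the E-alkene path, 10.9 kcal/mol, and that on the Z-alkene path, 10.5 kcal/mol, are about the same.

What about the saddle points themselves? Where do they stand on the way from ring to chain? In the calculation, the transition state is late in both paths. And what of the two atoms that part company, C9 and C7? At these atoms, the two paths are about the same in the charge on C9 and the charge on C7, all at the transition state. What differs between the two structures is what we drew at the outset: the side of the C2-C7 bond on which the tert-butyl group ends up.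

For one closing line on the board we take the level of the geometries, where the barrier in electronic energy above the reactant at its lowest located minimum at B3LYP-D3(BJ)/def2-SVP in the gas phase on the E-alkene path, 31.6 kcal/mol, and that on the Z-alkene path, 31.8 kcal/mol, are about the same.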